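`C=C[C:2]#[N+:5][O-:1].COC[C:3]#[CH:7]>>C=C[c:2]1[n:5][o:1][cH:7][c:3]1COC`

`C=C[C:2]#[N+:5][O-:1].CC(C)(C)[C:3]#[CH:7]>>C=C[c:2]1[n:5][o:1][cH:7][c:3]1C(C)(C)C`

As drawn, from left to right, either reaction is a 1,3-dipolar cycloaddition of a nitrile oxide to an alkyne.

What stays the same in both reactions: the nitrile oxide `C=C[C:2]#[N+:5][O-:1]`, a chain of C2, N5 and O1 with the formal plus on N5, the formal minus on O1 and a vinyl group on C2. The other partner is a terminal alkyne in both, with the hydrogen on C7 and the substituent on C3. Two bonds form, the same pair each time: C2-C3 joins the nitrile oxide carbon to the substituted alkyne carbon, and O1-C7 joins the oxygen to the terminal alkyne carbon. No bond breaks as drawn. C2-N5 and C3-C7 are triple bonds in the reactants and ring bonds in the products.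

The one group changed is the one on C3, an atom that takes a new bond. The methoxymethyl member has a methylene carbon there, bonded to an ether oxygen that carries a methyl. The tert-butyl member has a quaternary carbon there, carrying three methyls. Each product is an isoxazole, a five-membered ring running C2, C3, C7, O1, N5, with the vinyl group on C2 and a hydrogen on C7. C3 keeps the methoxymethyl group in the one product and the tert-butyl group in the other.

Both media use one set of geometries, optimised in the gas phase; the two barriers have the same kind of zero: the separated molecules; every barrier below is an electronic energy at B3LYP-D3(BJ)/def2-SVP; at 1.0 kcal/mol or less a gap counts as too close to call.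

For the methoxymethyl member the barrier in the gas phase is 9.0 kcal/mol, for the tert-butyl member it is 15.1 kcal/mol: the two lie 6.1 kcal/mol apart, and the methoxymethyl member has the lower barrier.

In a conductor-like polarizable continuum model of toluene one finds a barrier of 10.7 kcal/mol for the methoxymethyl member and of 16.3 kcal/mol for the tert-butyl member: the methoxymethyl member has the lower barrier, by 5.6 kcal/mol.

With the change of medium the methoxymethyl member's barrier moves by +1.7 kcal/mol and the tert-butyl member's by +1.2 kcal/mol: the gap (the tert-butyl member's barrier less the methoxymethyl member's) goes from +6.1 kcal/mol to +5.6 kcal/mol and so moves by 0.5 kcal/mol.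

Taking the counted pairs of the class together, 182 pairs of 139 reactions, barriers move by 1.1 kcal/mol in the median, gaps by 0.2 kcal/mol, each taken without its sign; in eight of ten pairs the gap moves by 0.5 kcal/mol at most; among the 99 pairs with a called gap in the gas phase the order is the same in the conductor-like model of toluene for 92, the other way round for none and too close to call for 7; this pair is among those counted.

Where a further pair of the class comes in, the gap in the gas phase carries over to the conductor-like model of toluene as it is, within 0.5 kcal/mol in eight cases of ten; a single barrier is another matter: its median move, 1.1 kcal/mol, is at least twice the gap's, 0.2 kcal/mol; these numbers are on the change of medium alone, not on how true the continuum model is.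

The gap of this pair moves by 0.5 kcal/mol, which lies within the 0.5 kcal/mol that covers eight cases of ten; and the order stands: the lower barrier is the methoxymethyl member's in the gas phase and in the conductor-like model of toluene.

How often such an estimate holds was counted on some computed cases of the class; for further cases it may hold less often.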